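The bonds to be made and broken are read from `c1([c:3](c(Oc2ccc(cc2)OC)c(n(n1)-c1ccc(cc1)C(C)C)=O)[Cl:7])C(=O)OCC.c1cn[n-:9]c1>>c1(Oc2[c:3](c(C(=O)OCC)nn(-c3ccc(cc3)C(C)C)c2=O)-[n:9]2nccc2)ccc(OC)cc1.[Cl-:7]`: C3-N9 forms and C3-Cl7 breaks. As drawn, the step is an attack of an anion at a halogen-bearing aromatic carbon. C3 is a ring carbon of the substrate and carries Cl7. One ring neighbour of C3 bears the ethyl ester group, and the other bears a methoxyphenoxy group through its ether oxygen. The substrate's ring has six atoms: two adjacent nitrogens, one of which carries an isopropylphenyl group, and four carbons, one of which is a carbonyl carbon. The pyrazolide is a ring of five atoms with two adjacent nitrogens. Its formal negative charge stands on N9, the atom drawn bonded to C3 in the product. The nitrogen next to N9 forms no bond to the substrate. On the product side, the formal negative charge stands on Cl7, now the chloride ion.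

Here bond orders (Wiberg) and charges are those of GFN2-xTB. Which partner gives electrons to the other? The pyrazolide has given up charge at the saddle point, and the substrate has taken up charge at the saddle point. How long are the two bonds at the transition state, and how much bonding does each carry there? The computed structure has lengths of 2.01 Å for C3-N9 and 1.76 Å for C3-Cl7 in the transition structure. The calculation pairs these lengths with a bond order of 0.36 for C3-N9 and a bond order of 0.94 for C3-Cl7. Beside these values stand C3-Cl7 at 1.72 Å at the start of the path and C3-N9 at 1.42 Å at the path's product end.

How high is the barrier, and what is the energy of the whole step? Both geometries and energies were produced by a neural network potential, OrbMol v2. Values are gas-phase free energy (low modes after Grimme, 1 atm and 298 K), measured from the two partners' complex, if nothing else is said. The step has a barrier of 10.5 kcal/mol. For the whole step, the calculation returns a -24.9 kcal/mol reaction energy, between the minima at either end, the products lying together as one complex. The path was traced from a single initial conformer. The potential aims to copy ωB97M-V in def2-TZVPD. A correction fitted to DFT on like steps lowered the energy of the saddle point by three tenths of a kcal/mol.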